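Notes for later, so I can redo this one from the drawing alone.

Start at the reactant end of the path, with `C1CCC(C[CH2:1][N+:3]#[C-:2])C1`, plain form `[C-]#[N+]CCC1CCCC1`. The ring has five carbons, all saturated as drawn. It carries a two-carbon chain through one ring carbon. The outer methylene of that chain is C1, with two hydrogens on it. C1 is bonded to N3, and N3 is triple-bonded to C2, the terminal carbon. The drawing puts a formal positive charge on N3 and a formal negative charge on C2.

Now the other end: `C1CCC(C[CH2:1][C:2]#[N:3])C1`, plain form `N#CCCC1CCCC1`. Ring and inner methylene are drawn as they were. C1 is bonded to C2 here, C2 is triple-bonded to N3, N3 is the terminal atom, and the formal charges are gone. Both structures hold the same atoms, so this is one molecule changing its connectivity, with a single reactant and a single product.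

As drawn, from left to right, this step is a rearrangement of an isocyanide to a nitrile.

The list of changes is short. C1-C2 forms. C1-N3 breaks. The carbon-nitrogen triple bond is drawn on both sides. Counting neighbours helps: on the reactant side C2 has one neighbour and N3 has two, and on the product side C2 has two and N3 has one. C1 trades one partner for the other, and those two partners are joined to each other in both drawings.

What is open? How high is the barrier? Where along the path does the transition state lie? Do C1-N3 and C1-C2 change together, or one after the other? Does the path run in one stage? What is the reaction energy?

Conventions for these notes: energies are given in electronic energy at B3LYP-D3(BJ)/def2-SVP in the gas phase, unless something else is named, and a barrier is counted from the minimum at the reactant end of the path. For the bonds: the bond orders are of Wiberg's kind, in the IAO basis.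

Now walk the path. The thing to keep an eye on is C1 and its two neighbours in this change, one distance and one bond order for each. Here is the pair on the way up: 24% into the stretch of the path in which the bonds change, the electronic energy at B3LYP-D3(BJ)/def2-SVP in the gas phase stands at 31.3 kcal/mol above the minimum at the reactant end of the path; C1-C2 is 2.10 Å long (bond order 0.17), C1-N3 is 1.59 Å long (0.79).

Next, the top of the climb, and the height of it. The calculation finds a 43.1 kcal/mol barrier in electronic energy above the minimum at the reactant end of the path at B3LYP-D3(BJ)/def2-SVP in the gas phase. Beside it stands a 37.6 kcal/mol barrier in electronic energy above the minimum at the reactant end of the path at ωB97M-V/def2-TZVP//B3LYP-D3(BJ)/def2-SVP in the gas phase.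

Where does that top lie? The transition state comes at 57% of the stretch of the path in which the bonds change. Judged by how far the bond changes have come, the transition state is central. And the shape of the whole profile? The path runs in one stage.

Do the two bonds change together, or one after the other? For the bond that breaks, C1-N3 reaches half of its change at 51% of the stretch of the path in which the bonds change. For the bond that forms, C1-C2 reaches half of its change at 58% of that stretch.

Over the top, the same two distances from C1 are the ones to read, along with their bond orders. Look at them once more here: 99% into the stretch of the path in which the bonds change, the electronic energy at B3LYP-D3(BJ)/def2-SVP in the gas phase stands at 17.3 kcal/mol above the minimum at the reactant end of the path; C1-C2 is 1.54 Å long (bond order 0.97), C1-N3 is 2.26 Å long (0.06).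

The point at 99% of that stretch is not the path's end: its energy stands 37.2 kcal/mol above the minimum at the product end of the path. The step has a reaction energy of -19.9 kcal/mol in electronic energy between the minima at the two ends of the path at B3LYP-D3(BJ)/def2-SVP in the gas phase.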